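In `O=[C:5]=[C:7](F)F.CC(=O)O[C:6]#[C:4]C(F)(F)F>>CC(=O)O[C:6]1=[C:4](C(F)(F)F)[C:7](F)(F)[C:5]1=O` two bonds have to be made, C7-C4 and C5-C6, and none has to be broken outright. C5 is the carbon of `O=[C:5]=[C:7](F)F` that carries the oxygen, and C7 is the carbon that carries the two fluorines. In `CC(=O)O[C:6]#[C:4]C(F)(F)F`, C6 bears the acetoxy group and C4 bears the trifluoromethyl group. C7-C5 is drawn as a double bond on the left and drops to a single bond in the product. C6-C4 is drawn as a triple bond on the left and as a double bond on the right. With both new bonds in place, C4, C5, C6 and C7 make up the four-membered ring of the drawn product, and C5 keeps its oxygen as a carbonyl group.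

The step drawn here, read from left to right, is a [2+2] cycloaddition of a ketene with an alkyne to a cyclobutenone.

The saddle point and the minima on both sides were optimised at B3LYP-D3(BJ)/def2-SVP, and each further level in this account is a single point on those structures. Two questions stand open. How far does each single point shift the barrier? And what reaction energy does each level assign to the step?

What follows is electronic energy at B3LYP-D3(BJ)/def2-SVP in the gas phase, with each barrier counted from the complex of the two partners, wherever nothing else is named. The shifts come first, one single point at a time. Opening the series, set against B3LYP-D3(BJ)/def2-SVP, B3LYP-D3(BJ)/def2-TZVP//B3LYP-D3(BJ)/def2-SVP moves the barrier, counted from the complex of the two partners, by 0.2 kcal/mol: the two values count as about the same; both barriers are in electronic energy in the gas phase. The next two single points share one functional and differ in basis set. With the first of these, set against B3LYP-D3(BJ)/def2-SVP, M06-2X/6-311+G(d,p)//B3LYP-D3(BJ)/def2-SVP raises the barrier, counted from the complex of the two partners, by 3.4 kcal/mol; both barriers are in electronic energy in the gas phase. With the second, set against B3LYP-D3(BJ)/def2-SVP, M06-2X/def2-TZVP//B3LYP-D3(BJ)/def2-SVP raises the barrier, counted from the complex of the two partners, by 3.6 kcal/mol; both barriers are in electronic energy in the gas phase. Two single points remain, each with a functional of its own. In the first of this pair, set against B3LYP-D3(BJ)/def2-SVP, PBE0-D3(BJ)/def2-TZVP//B3LYP-D3(BJ)/def2-SVP lowers the barrier, counted from the complex of the two partners, by 2.2 kcal/mol; both barriers are in electronic energy in the gas phase. In the second, set against B3LYP-D3(BJ)/def2-SVP, ωB97X-D/def2-TZVP//B3LYP-D3(BJ)/def2-SVP raises the barrier, counted from the complex of the two partners, by 3.2 kcal/mol; both barriers are in electronic energy in the gas phase.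

Now the barriers themselves, in the order of the shifts. To make C7-C4 and C5-C6, the complex of the two partners has to cross the saddle point, and the height of that crossing is a barrier that comes to 13.4 kcal/mol above the complex of the two partners, in electronic energy at B3LYP-D3(BJ)/def2-SVP in the gas phase. Next in the series stands a barrier that comes to 13.6 kcal/mol above the complex of the two partners, in electronic energy at B3LYP-D3(BJ)/def2-TZVP//B3LYP-D3(BJ)/def2-SVP in the gas phase. The pair with one functional brings a barrier that comes to 16.8 kcal/mol above the complex of the two partners, in electronic energy at M06-2X/6-311+G(d,p)//B3LYP-D3(BJ)/def2-SVP in the gas phase. Its second member brings a barrier that comes to 17.0 kcal/mol above the complex of the two partners, in electronic energy at M06-2X/def2-TZVP//B3LYP-D3(BJ)/def2-SVP in the gas phase. Then comes a barrier that comes to 11.2 kcal/mol above the complex of the two partners, in electronic energy at PBE0-D3(BJ)/def2-TZVP//B3LYP-D3(BJ)/def2-SVP in the gas phase. The series closes with a barrier that comes to 16.6 kcal/mol above the complex of the two partners, in electronic energy at ωB97X-D/def2-TZVP//B3LYP-D3(BJ)/def2-SVP in the gas phase.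

The other end of the path is the minimum that holds the four-membered ring, and the levels are taken in the order used so far. The step opens this series with a reaction energy of -75.4 kcal/mol between the minima at the two ends of the path, in electronic energy at B3LYP-D3(BJ)/def2-SVP in the gas phase. Next stands a reaction energy of -71.0 kcal/mol between the minima at the two ends of the path, in electronic energy at B3LYP-D3(BJ)/def2-TZVP//B3LYP-D3(BJ)/def2-SVP in the gas phase. The pair with one functional brings a reaction energy of -75.2 kcal/mol between the minima at the two ends of the path, in electronic energy at M06-2X/6-311+G(d,p)//B3LYP-D3(BJ)/def2-SVP in the gas phase, and then a reaction energy of -73.8 kcal/mol between the minima at the two ends of the path, in electronic energy at M06-2X/def2-TZVP//B3LYP-D3(BJ)/def2-SVP in the gas phase. The remaining pair brings a reaction energy of -81.6 kcal/mol between the minima at the two ends of the path, in electronic energy at PBE0-D3(BJ)/def2-TZVP//B3LYP-D3(BJ)/def2-SVP in the gas phase, and then a reaction energy of -77.9 kcal/mol between the minima at the two ends of the path, in electronic energy at ωB97X-D/def2-TZVP//B3LYP-D3(BJ)/def2-SVP in the gas phase.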